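The reactant side shows a five-membered ring holding one oxygen atom, two drawn double bonds and a bromine substituent, beside a small molecule in which a methyl-bearing nitrogen is double-bonded to oxygen: `Br[c:7]1o[cH:4][cH:6][cH:5]1.C[N:3]=[O:2]>>C[N:3]1[C@H:4]2O[C@:7](Br)([CH:5]=[CH:6]2)[O:2]1`. As to names, partner A is `Br[c:7]1[cH:5][cH:6][cH:4]o1`, which bears C4, C5, C6 and C7, and partner B is `C[N:3]=[O:2]`, which bears O2 and N3. Two bonds form, C4-N3 and C7-O2. The product is bicyclic. In the computed path, where the path begins, the two partners lie side by side in one complex.

In the order reactant end of the path, transition state, product end, the bonds that change have these Wiberg orders (IAO basis, at B3LYP-D3(BJ)/def2-SVP): C4-N3 0.01, 0.65, 0.96; C7-O2 0.01, 0.31, 0.92; C6-C5 1.25, 1.64, 1.90; C4-C6 1.65, 1.16, 0.98; C5-C7 1.59, 1.21, 0.97; N3-O2 1.92, 1.35, 0.93. C4 is the unsubstituted ring carbon next to the ring oxygen, C7 is the ring carbon that carries bromine, and among the bonds that form or break the one furthest along at the transition state is C4-N3, which forms, at 67% of its change in bond order; the one least far along is C7-O2, which forms, at 34%. The reacting atoms at the exo transition state form a ring of six atoms. C4-N3 makes up 79% of the stretching of the two forming bonds in the transition state's imaginary mode (400i cm-1): the largest share.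

In e, and once more in the order reactant end of the path, transition state, product end, the labelled atoms bear these IAO charges, at B3LYP-D3(BJ)/def2-SVP: C4 0.01, 0.11, 0.16; C6 -0.19, -0.16, -0.14; C5 -0.20, -0.13, -0.15; C7 0.07, 0.12, 0.32; N3 0.08, 0.01, -0.10; O2 -0.23, -0.39, -0.33. O2 is the terminal oxygen of partner B, bonded only to N3 in the drawing, and among the labelled atoms O2 has become more negative by 0.16 e on the way to the transition state, more than any other. For the bromine-bearing ring counted as one unit, partner A as a whole bears a net charge of +0.27 e at the transition state: it has given up that much negative charge to the other partner. Added up over the changing bonds that end at one atom, the Wiberg orders at the reactant end of the path, at the transition state and at the product end come to: O2 (C7-O2 and N3-O2): 1.93, 1.66, 1.85, lowest at the transition state. For the passage of the ring carbons C4 and C7 to their new neighbours N3 and O2, the calculation gives a barrier of 22.8 kcal/mol in electronic energy above the separated molecules at ωB97M-V/def2-TZVP//B3LYP-D3(BJ)/def2-SVP in the gas phase.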